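Look at the two drawn molecules the way the forecaster did. The forecaster pictured one closed loop of reacting atoms, with a hydrogen handed across while a carbon-carbon bond closes. Before we follow that thought, let us name things: partner A is `C[C:5]([CH3:4])=[CH:7]N`, which bears C4, C5, C7 and H4, and partner B is `C[C:6](C)=[NH:3]`, which bears N3 and C6.

What must happen, read from the drawings alone? C6-C7 forms. N3-H4 forms. C4-H4 breaks. The double bond drawn at C5-C7 drops to a single bond, C4-C5 rises to a double bond, and C6-N3 drops to a single bond. An amino group sits on C7, and two methyl groups sit on C6.

How did the forecaster get from there to a barrier? The forecaster reasoned that the amino group on C7 would make C5 the nucleophilic end, so that C7 would be the poorer carbon for attacking C6. It reasoned that the two methyl groups on C6 should mute the electrophilic character of that carbon. The forecaster thought the imine nitrogen would be a weak taker of hydrogen, and that a hydrogen on a plain methyl group should be reluctant to leave. To the forecaster, uncatalysed reactions of this type would already cost a good deal of energy, and these features should push the cost up. The forecaster argued that the cyclic arrangement would still keep the climb from being prohibitive.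

And the geometry? The forecaster expected the carbon-carbon contact to be still long at the top of the climb, while the hydrogen would be further on its way to nitrogen. On the energy balance, the forecaster reasoned that the product would give up the link between the amino group and the double bond, so that the energy released should be small. From that it concluded that the top of the climb should lie midway along the path.

Now to the calculation, geometry first. You find the reacting atoms in a ring of six atoms at the saddle point. Where does the carbon-carbon contact stand? The optimised structure has a C6-C7 distance of 2.41 Å at the transition state. The forecast of 2.15 Å for C6-C7 came out 0.26 Å too short. Where is the hydrogen? On the nitrogen side, the same structure shows an N3-H4 distance of 1.20 Å, and on the carbon side a C4-H4 distance of 1.52 Å. For the bond to nitrogen, the forecast of 1.35 Å for N3-H4 came out 0.15 Å too long, which counts as a hit.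

How far has each bond come? One convention is needed here: charges are IAO charges and bond orders are Wiberg bond orders in the IAO basis, at B3LYP-D3(BJ)/def2-SVP. On that scale, C6-C7 has made 29% of its change in bond order at the transition state. For the hydrogen, N3-H4 has made 62% of its change in bond order, and C4-H4 has made 66% of its change in bond order. Averaged, the three forming and breaking bonds have made 52% of their change in bond order on average. As to the place of the saddle point on the path, the blind forecast that the transition state would be central holds: this is a central transition state.

How high is it? You need the energy convention before any value: barriers are counted from the complex of the two partners; unless something else is named they are given in electronic energy, in the gas phase, at ωB97M-V/def2-TZVP//B3LYP-D3(BJ)/def2-SVP. What does bending the two molecules into shape cost? In the computed breakdown, the 43.6 kcal/mol of electronic energy to distort partner A, the 8.2 kcal/mol of electronic energy to distort partner B and the electronic interaction energy of -26.3 kcal/mol between them add up to the barrier of 25.5 kcal/mol in electronic energy above the separated molecules at B3LYP-D3(BJ)/def2-SVP in the gas phase. The ends of the path are linked by a reaction energy in electronic energy between the minima at the two ends of the path at ωB97M-V/def2-TZVP//B3LYP-D3(BJ)/def2-SVP in the gas phase that comes to -4.8 kcal/mol. The climb itself comes out as a barrier of 41.0 kcal/mol in electronic energy above the complex of the two partners at ωB97M-V/def2-TZVP//B3LYP-D3(BJ)/def2-SVP in the gas phase. The blind forecast of 33.0 kcal/mol for the barrier in electronic energy above the complex of the two partners at ωB97M-V/def2-TZVP//B3LYP-D3(BJ)/def2-SVP in the gas phase came out 8.0 kcal/mol too low.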